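Start with what the drawing alone can vouch for. The trifluoromethyl member is `FC(F)(F)[C:6]#[C:1][CH2:4][O:8][S:3]c1ccccc1`, and the pentafluorophenyl member is `Fc1c(F)c(F)c([C:6]#[C:1][CH2:4][O:8][S:3]c2ccccc2)c(F)c1F`. In both, a phenyl ring sits on S3, S3 is bonded to O8, O8 to the methylene carbon C4, and C4 to the alkyne carbon C1, which is triple-bonded to C6. The two molecules part company at one place only: the group on C6. What happens to C6, then? The reaction as drawn is `FC(F)(F)[C:6]#[C:1][CH2:4][O:8][S:3]c1ccccc1>>FC(F)(F)[C:6](=[C:1]=[CH2:4])[S@:3](c1ccccc1)=[O:8]`. C6-S3 forms and C4-O8 breaks, O8 stays on S3 as the sulfoxide oxygen, and the product carries an allene. The varied group sits directly on an atom that gains a bond. At the transition state the reacting atoms C6, C1, C4, O8 and S3 form a ring of five atoms.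

What could a group in that position do to the barrier? The forecaster pictured sulfur pushing electron density into C6 as the alkyne electrons moved toward C4 and expelled oxygen. It reasoned that any group able to soak up that density would ease the shift. The forecaster thought both groups would do so through the sigma framework. It argued that the pentafluorophenyl ring could also spread the density through its pi system, and that the trifluoromethyl group could offer nothing of the kind. The forecaster concluded that the pentafluorophenyl member would have the lower barrier; it guessed a definite gap as well.

Unless the sentence names something else, read every energy as electronic energy at ωB97M-V/def2-TZVP on geometries from B3LYP-D3(BJ)/def2-SVP in the gas phase and every barrier as measured from the minimum at the reactant end of the path. The blind forecast that the pentafluorophenyl member would have the lower barrier does not hold: the barrier in electronic energy above the minimum at the reactant end of the path at ωB97M-V/def2-TZVP//B3LYP-D3(BJ)/def2-SVP in the gas phase for the trifluoromethyl member, 19.4 kcal/mol, is lower than that for the pentafluorophenyl member, 26.2 kcal/mol. As to the size of the gap, the blind forecast of 2.0 kcal/mol for the gap by which the pentafluorophenyl member would lie below the other, both barriers taken in electronic energy above the minimum at the reactant end of the path at ωB97M-V/def2-TZVP//B3LYP-D3(BJ)/def2-SVP in the gas phase, came out 8.8 kcal/mol too large. What does the difference itself come to? The barrier in electronic energy above the minimum at the reactant end of the path at ωB97M-V/def2-TZVP//B3LYP-D3(BJ)/def2-SVP in the gas phase of the trifluoromethyl member lies 6.8 kcal/mol below that of the pentafluorophenyl member.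

A gap between two barriers leaves open what the two saddle points look like. How long is the forming bond, C6-S3, at each of them? C6-S3 at the transition state of the trifluoromethyl member, 2.18 Å, is shorter than that bond at the transition state of the pentafluorophenyl member, 2.42 Å. And the breaking bond, C4-O8, how long is it in each member? C4-O8 at the transition state of the pentafluorophenyl member, 2.03 Å, is longer than that bond at the transition state of the trifluoromethyl member, 1.79 Å. Distances alone cannot say how much of a bond's change has happened, and one definition is needed at this point: by bond order is meant the Wiberg bond order in the IAO basis, at B3LYP-D3(BJ)/def2-SVP. Within the trifluoromethyl member, which of the two bonds has come further? C6-S3 is further along than C4-O8 at the transition state of the trifluoromethyl member. How do the two members compare in overall progress and in evenness? The two members are about the same in the mean share of their change in bond order that the two forming and breaking bonds have made and the synchronicity, all at the transition state. As for the position on the path, the transition state is central in both members.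

Where does each step end? The reaction energy in electronic energy between the minima at the two ends of the path at ωB97M-V/def2-TZVP//B3LYP-D3(BJ)/def2-SVP in the gas phase for the pentafluorophenyl member, 2.4 kcal/mol, is higher than that for the trifluoromethyl member, -3.6 kcal/mol.

Does the C6-S3 distance at the transition state go along with the barrier in this pair?

In this pair the lower barrier in electronic energy above the minimum at the reactant end of the path at ωB97M-V/def2-TZVP//B3LYP-D3(BJ)/def2-SVP in the gas phase goes with the shorter C6-S3 distance at the transition state. By experiment this kind of rearrangement runs downhill, even where a calculation makes it uphill: in solution, propargylic sulfenates as a rule turn wholly into the allenyl sulfoxides.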